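`C[Se@:7](=[O:2])[C@:1](C)(c1ccccc1)[CH3:8]`

The question: what does a formyl group in place of a phenyl group on C1 do to the barrier of this elimination, and what differs at the transition state?

The phenyl member is drawn as `C[Se@:7](=[O:2])[C@:1](C)(c1ccccc1)[CH3:8]>>C[Se:7][OH:2].C[C:1](c1ccccc1)=[CH2:8]`, and the formyl member as `C[Se@@:7](=[O:2])[C@@:1](C)(C=O)[CH3:8]>>C[Se:7][OH:2].C[C:1](C=O)=[CH2:8]`. In both structures C1 carries Se7, the varied group and two methyl groups. C8 is the carbon of one of these methyl groups, and H8 sits on it. Se7 carries O2 and a methyl group of its own. The varied group therefore stands directly on a reacting atom: C1-Se7 breaks, and C8-C1 rises to a double bond. One atom further off, H8 leaves C8 for O2: H8-C8 breaks, H8-O2 forms and Se7-O2 drops to a single bond.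

The forecaster reasoned that the electrons of C1-Se7 would leave with selenium and that C1 would carry a partial positive charge at the transition state. It reasoned that a phenyl ring on C1 should stabilise that cationic character. A formyl group was thought to pull electron density away from C1 at just that place. The forecaster expected the phenyl member to have the lower barrier, and it guessed a figure for the gap.

Barriers are counted from the reactant at its lowest located minimum; unless something else is named they are given in electronic energy, in the gas phase, at ωB97M-V/def2-TZVP//B3LYP-D3(BJ)/def2-SVP. On the direction of the change, the blind forecast that the phenyl member would have the lower barrier does not hold: the barrier in electronic energy above the reactant at its lowest located minimum at ωB97M-V/def2-TZVP//B3LYP-D3(BJ)/def2-SVP in the gas phase for the phenyl member, 25.0 kcal/mol, is higher than that for the formyl member, 22.6 kcal/mol. The blind forecast of 2.0 kcal/mol for the gap by which the phenyl member would lie below the other, both barriers taken in electronic energy above the reactant at its lowest located minimum at ωB97M-V/def2-TZVP//B3LYP-D3(BJ)/def2-SVP in the gas phase, came out 4.4 kcal/mol too large. From the formyl member to the phenyl member, the calculation finds that the barrier in electronic energy above the reactant at its lowest located minimum at ωB97M-V/def2-TZVP//B3LYP-D3(BJ)/def2-SVP in the gas phase of the phenyl member lies 2.4 kcal/mol above that of the formyl member.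

Now the two transition states. The bond orders are of Wiberg's kind, in the IAO basis and the charges are IAO charges, at B3LYP-D3(BJ)/def2-SVP. The varied group stands on C1, and the bond to ask about there is C1-Se7. At C1, the calculation has it that the charge on C1 at the transition state of the phenyl member, 0.07 e, is more positive than that at the transition state of the formyl member, 0.01 e. At the other end of that bond, the charge on Se7 at the transition state of the phenyl member, 0.66 e, is more negative than that at the transition state of the formyl member, 0.72 e. O2, the atom that receives H8, carries -0.72 e on O2 at the transition state of the phenyl member, beside -0.70 e on O2 at the transition state of the formyl member.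

For the transfer of H8 itself, H8-C8 and H8-O2 are about equally far along at the transition state of the phenyl member, and H8-C8 and H8-O2 are about equally far along at the transition state of the formyl member. The two members are about the same in the mean share of their change in bond order that the three forming and breaking bonds have made, the charge on H8, the charge on C8 and the synchronicity, all at the transition state. The transition state is central in both members.

At the end of the step, the reaction energy in electronic energy between the separate, relaxed molecules of the two sides at ωB97M-V/def2-TZVP//B3LYP-D3(BJ)/def2-SVP in the gas phase for the phenyl member, 2.6 kcal/mol, is higher than that for the formyl member, -1.2 kcal/mol. For comparison, the barrier in electronic energy above the reactant at its lowest located minimum at B3LYP-D3(BJ)/def2-SVP in the gas phase for the phenyl member, 15.1 kcal/mol, is higher than that for the formyl member, 13.3 kcal/mol.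

How does the charge on Se7 at the transition state go with the barrier?

In this pair the lower barrier in electronic energy above the reactant at its lowest located minimum at ωB97M-V/def2-TZVP//B3LYP-D3(BJ)/def2-SVP in the gas phase goes with the more positive charge on Se7 at the transition state.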